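Start with the bonds in `CC[C:8]1=[CH:6][C:7](=O)[C:3]1(C)C>>CC[C:8]([CH:6]=[C:7]=O)=[C:3](C)C`. C7-C3 breaks, and no bond forms between atoms that were apart. C7-C6 rises to a double bond, C8-C3 rises to a double bond, and C6-C8 drops to a single bond. What else can be read off the drawing? C3 carries the two methyl groups, C8 the ethyl group, C7 the carbonyl oxygen and C6 its one hydrogen, and the four-membered ring of the reactant is gone in the product. As drawn, from left to right, this step is an electrocyclic ring opening of a cyclobutenone to a vinylketene.

A sceptic asks next where these structures come from. The saddle point and the minima on both sides were optimised at B3LYP-D3(BJ)/def2-SVP, and every other level here is a single point on those geometries. That leaves three things to ask. What does each level make of the barrier? What does each make of the balance between ring and open chain? And how far does each barrier stand from the one at the geometry's own level? Barriers are counted from the reactant at its lowest located minimum; unless something else is named they are given in electronic energy, in the gas phase, at B3LYP-D3(BJ)/def2-SVP.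

The starting point has to be the level that found the saddle point, and there the ring opening costs a 28.6 kcal/mol barrier in electronic energy above the reactant at its lowest located minimum at B3LYP-D3(BJ)/def2-SVP in the gas phase. What remains once the dispersion term is taken off the energy? On the same geometries the ring opening costs a 28.9 kcal/mol barrier in electronic energy above the reactant at its lowest located minimum at B3LYP/def2-SVP//B3LYP-D3(BJ)/def2-SVP in the gas phase. Then a second functional on a second basis set, applied to the same saddle point and minima, gives a 33.3 kcal/mol barrier in electronic energy above the reactant at its lowest located minimum at ωB97X-D/6-311+G(d,p)//B3LYP-D3(BJ)/def2-SVP in the gas phase.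

Now the balance of the two sides, in the same order of levels. The geometry's own level gives a reaction energy of 0.8 kcal/mol in electronic energy between the separate, relaxed molecules of the two sides at B3LYP-D3(BJ)/def2-SVP in the gas phase. With the dispersion term taken off, the same geometries give a reaction energy of 0.9 kcal/mol in electronic energy between the separate, relaxed molecules of the two sides at B3LYP/def2-SVP//B3LYP-D3(BJ)/def2-SVP in the gas phase. The second functional and its basis set, on the same geometries, give a reaction energy of 4.7 kcal/mol in electronic energy between the separate, relaxed molecules of the two sides at ωB97X-D/6-311+G(d,p)//B3LYP-D3(BJ)/def2-SVP in the gas phase.

Three barriers are on the page, and a careful reader wants each gap stated, level against level. What does the dispersion term do to the barrier? At B3LYP-D3(BJ)/def2-SVP, in electronic energy, the D3(BJ) dispersion term moves the barrier, counted from the reactant at its lowest located minimum, by 0.3 kcal/mol, which counts as about the same. And what separates the second functional and its basis set from the geometry's own level? Going from B3LYP-D3(BJ)/def2-SVP to ωB97X-D/6-311+G(d,p)//B3LYP-D3(BJ)/def2-SVP, in electronic energy in the gas phase, raises the barrier, counted from the reactant at its lowest located minimum, by 4.6 kcal/mol.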